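`c1ccc([C:5]2=[CH:9]CCC[C@H:4]2[N:6]=[N+:2]=[N-:1])nc1`

Notes for later, on an azide attached to a ring. On the left side the azide group sits on C4 through N6, and C4 also bears one hydrogen. C4 is a stereocentre as drawn. Next door, C5 bears a pyridine ring, attached through the ring carbon beside the pyridine nitrogen. C5 is double-bonded to C9, and C9 bears one hydrogen. Three methylene groups complete a six-membered carbon ring. The azide chain runs N6, N2, N1: N2 carries the formal plus charge, and N1, the free end, carries the formal minus charge. The reaction as drawn, with its labels: `c1ccc([C:5]2=[CH:9]CCC[C@H:4]2[N:6]=[N+:2]=[N-:1])nc1>>c1ccc([C:5]2=[CH:4]CCC[C@@H:9]2[N:1]=[N+:2]=[N-:6])nc1`.

The step drawn here, read from left to right, is a [3,3]-sigmatropic shift of an allylic azide (Winstein rearrangement). The two sides of this step are mirror images of one molecule, which a drawing without stereo marks does not show: the step is degenerate.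

Each side is one molecule. N1-C9 forms, a new bond from the free end of the azide chain to the hydrogen-bearing end of the ring double bond. N6-C4 breaks, and that is the bond that tied the azide group to the ring on the left. In the same step C5-C9 drops to a single bond and C4-C5 rises to a double bond. On the right the azide group stands on C9, which is now the stereocentre and bears one hydrogen. C4 is now an alkene carbon with one hydrogen. The two ends of the azide chain have traded roles: N1 is the neutral nitrogen bound to carbon, and N6 is the free end with the formal minus charge.

Geometries, harmonic frequencies and energies are all computed at B3LYP-D3(BJ)/def2-SVP in the gas phase; for both reaction energies the reactant side's energy is taken off the product side's: a difference between the reactant and the product, each at its lowest located minimum; in this class one molecule becomes another. The correction of this step is +0.2 kcal/mol: its reaction energy is -0.1 kcal/mol in electronic energy and 0.1 kcal/mol with zero-point energy. The correction is a change in zero-point energy, the energy that every vibration keeps even at absolute zero: no molecule is gained or lost here, so the correction reflects stiffer or softer vibrations, not more or fewer of them. Over 14,077 computed steps of every class in which one molecule becomes another (up to 26 non-hydrogen atoms), the median correction is 0.0 kcal/mol, four in five from -0.9 kcal/mol to +1.8 kcal/mol; for a step whose class is not counted, that gives: the electronic reaction energy as it stands, margin 1.8 kcal/mol. Among 108 counted steps of this class the median correction is -0.5 kcal/mol; -0.9 kcal/mol to -0.3 kcal/mol holds four in five; this step's own correction lies over that range. On a further step of the class the estimate of the reaction energy with zero-point energy is its electronic reaction energy less 0.5 kcal/mol, give or take 0.4 kcal/mol, that range's farthest reach from its median; a margin here is on the correction alone, not on the reaction energy's own accuracy. This step by the coarser rule: -0.1 kcal/mol unchanged, against 0.1 kcal/mol from the calculation, a gap of 0.2 kcal/mol, inside that rule's margin of 1.8 kcal/mol. Worked with the class's median, -0.1 kcal/mol less 0.5 kcal/mol comes to -0.6 kcal/mol, 0.7 kcal/mol from the computed 0.1 kcal/mol, outside the class's margin of 0.4 kcal/mol; of the two the rule by the count of molecules lands nearer.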